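`O[c:3]1[c:2](O)[c:6](O)[nH][cH:9]1`

Note to self, drawing first: hydroxyl groups sit on C2, C3 and C6, and the ring nitrogen with its hydrogen stands between C6 and C9 in `O[c:3]1[c:2](O)[c:6](O)[nH][cH:9]1>>O[C:3]1=[C:2](O)[C:6]2(O)N[CH:9]12`. A carbon-carbon bond forms, an aromatic carbon-carbon bond becomes a double bond, two aromatic carbon-carbon bonds become single bonds and two aromatic carbon-nitrogen bonds become single bonds: this pattern the step shares with the other members of its class, steps that start from one molecule, all from two public data sets, all recomputed alike. For the class it counts which bonds change and which of them share an atom, nothing else in the molecule; no member has more than 9 non-hydrogen atoms. The reactant is a pyrrole: one five-membered ring of four carbons and one nitrogen. The two carbons flanking the nitrogen are the ones that join: C6, which has an oxygen and a nitrogen as neighbours, and C9, the only ring carbon carrying a hydrogen. These two are one atom apart across the nitrogen, and C6-C9 forms as a new bond between them. Round the other side of the ring the atoms run C6, C2, C3, C9. On that side, C6-C2 drops to a single bond, C3-C9 drops to a single bond, and C2-C3 rises to a double bond. New in the product is a bicycle: a four-membered carbon ring with one double bond, fused along an edge to a three-membered ring that holds the nitrogen. C6 is now a saturated carbon bearing its hydroxyl group, and C9 a saturated carbon bearing its hydrogen, with C6-C9 as the shared edge. Reactant and product are isomers. Both barriers are electronic energies in the gas phase, counted from the minimum at the reactant end of the path, on geometries from B3LYP-D3(BJ)/def2-SVP. -3.1 kcal/mol: by so much this step's barrier moves from B3LYP-D3(BJ)/def2-SVP, 90.1 kcal/mol, to ωB97M-V/def2-TZVP, 87.0 kcal/mol. That move has a median of -2.7 kcal/mol in its class (60 steps computed alike) and runs from -3.5 kcal/mol to -1.8 kcal/mol in eight of ten: this step lies inside that span. Take the barrier at B3LYP-D3(BJ)/def2-SVP of a next step computed alike and add the median of its class; the barrier at ωB97M-V/def2-TZVP should lie within 0.9 kcal/mol of that: eight of ten or more of the counted steps lay inside. Taken as it is, this step's barrier at B3LYP-D3(BJ)/def2-SVP misses the one at ωB97M-V/def2-TZVP by 3.1 kcal/mol; the sum with the median, 87.4 kcal/mol, is 0.4 kcal/mol off, within the allowance. The 60 steps counted include this step.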